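What can be said before any energy is on the table? Start with the drawing: `[H]/N=[C:2](/C)[N:8](C)C.N[C:3]#[N:6]>>[H]/N=[C:2](C)\[N:6]=[C:3](\N)[N:8](C)C`. C2 carries a methyl group, a doubly bonded nitrogen with one hydrogen, and a dimethylamino group attached through N8. C3 is the carbon of the cyano group, joined to an amino group and by a triple bond to N6. In the product, N8 stands on C3, and N6 bridges C2 and C3. What has to change? N8-C3 forms, C2-N6 forms, and N8-C2 breaks. C3-N6, triple as drawn on the left, stands as a double bond on the right. The dimethylamino group has changed carbons, and N6 has taken its place on C2.

At the saddle point, N8, C3, N6 and C2 form a ring of four atoms. That saddle point and the minima on both sides were optimised at B3LYP-D3(BJ)/def2-SVP, and every other level here is a single point on those geometries. Two questions stay open. How high is the barrier? And how far does its number differ from one level to another?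

Every barrier needs its terms stated. Energies are given in electronic energy at B3LYP-D3(BJ)/def2-SVP in the gas phase, unless something else is named, and a barrier is counted from the separated molecules. On the geometry's own level, the step has a 45.9 kcal/mol barrier in electronic energy above the separated molecules at B3LYP-D3(BJ)/def2-SVP in the gas phase.

What do the other levels say about the same structures? Next in line is the level of the same name without its dispersion term, where the calculation assigns a 53.8 kcal/mol barrier in electronic energy above the separated molecules at B3LYP/def2-SVP//B3LYP-D3(BJ)/def2-SVP in the gas phase. Two further levels differ in both functional and basis set. The first of these assigns a 49.2 kcal/mol barrier in electronic energy above the separated molecules at M06-2X/def2-TZVP//B3LYP-D3(BJ)/def2-SVP in the gas phase. The second gives the step a 48.5 kcal/mol barrier in electronic energy above the separated molecules at ωB97M-V/def2-TZVP//B3LYP-D3(BJ)/def2-SVP in the gas phase.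

A sceptic now asks for each gap from the geometry's own level, taken in the same order. What does the dispersion term contribute there? At B3LYP-D3(BJ)/def2-SVP, in electronic energy, the D3(BJ) dispersion term lowers the barrier, counted from the separated molecules, by 7.9 kcal/mol. What separates the next level from the geometry's own? In electronic energy in the gas phase, the change from B3LYP-D3(BJ)/def2-SVP to M06-2X/def2-TZVP//B3LYP-D3(BJ)/def2-SVP raises the barrier, counted from the separated molecules, by 3.3 kcal/mol. And the remaining level? In electronic energy in the gas phase, the change from B3LYP-D3(BJ)/def2-SVP to ωB97M-V/def2-TZVP//B3LYP-D3(BJ)/def2-SVP raises the barrier, counted from the separated molecules, by 2.6 kcal/mol.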